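As drawn, the dipole `[O-:9][N+:5]#[C:7]Cl` carries chlorine on C7, which is joined through N5 to the formally negative O9. Its partner `CC(=O)C1=CC(=O)[CH:3]=[CH:1]C1=O` is a six-membered ring in which C1 and C3 share a double bond; each of the two carbons bears one hydrogen and sits next to a ring carbonyl group, and an acetyl group stands on the other double bond of the ring. In the product `CC(=O)C1=CC(=O)[C@@H:3]2[O:9][N:5]=[C:7](Cl)[C@@H:1]2C1=O` the bond C7-C1 forms and the bond O9-C3 forms, so a five-membered ring is fused onto the six-membered one. C1-C3 drops to a single bond, and N5-C7 drops from a triple to a double bond.

The forecaster reasoned that the two flanking carbonyl groups and the acetyl group should make the double bond very willing to accept the dipole. It thought that the chlorine would change this only slightly, so a low barrier was expected. For the reaction energy the forecaster argued that trading two pi bonds for two sigma bonds should release much energy. It reasoned that the lost conjugation of the reacting double bond with its carbonyl groups would trim that release.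

For the energies that follow, the level is ωB97M-V/def2-TZVP//B3LYP-D3(BJ)/def2-SVP in the gas phase and the energies are given in electronic energy, unless something else is named; a barrier is counted from the separated molecules. At the saddle point, where the reacting atoms form a ring of five atoms, the calculation finds a barrier in electronic energy above the separated molecules at ωB97M-V/def2-TZVP//B3LYP-D3(BJ)/def2-SVP in the gas phase that comes to 5.7 kcal/mol. On this quantity, the blind forecast of 9.0 kcal/mol for the barrier in electronic energy above the separated molecules at ωB97M-V/def2-TZVP//B3LYP-D3(BJ)/def2-SVP in the gas phase was 3.3 kcal/mol too high. Across the whole step the computed structures yield a -51.1 kcal/mol reaction energy in electronic energy between the separate, relaxed molecules of the two sides at ωB97M-V/def2-TZVP//B3LYP-D3(BJ)/def2-SVP in the gas phase. The blind forecast of -40.0 kcal/mol for the reaction energy in electronic energy between the separate, relaxed molecules of the two sides at ωB97M-V/def2-TZVP//B3LYP-D3(BJ)/def2-SVP in the gas phase was 11.1 kcal/mol too high.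

The same saddle point can be quoted in other kinds of energy. With the vibrational ground state included, going from electronic energy to electronic energy with zero-point energy at B3LYP-D3(BJ)/def2-SVP in the gas phase moves the barrier, counted from the separated molecules, by 0.6 kcal/mol, which counts as about the same. The enthalpy of activation is the enthalpy of the transition state minus that of the starting point, that is, the electronic difference with zero-point and thermal contributions added. For this step, going from electronic energy to enthalpy at B3LYP-D3(BJ)/def2-SVP in the gas phase moves the barrier, counted from the separated molecules, by 0.2 kcal/mol, which counts as about the same. The next kind is another matter: going from electronic energy to free energy (harmonic, 1 atm) at B3LYP-D3(BJ)/def2-SVP in the gas phase raises the barrier, counted from the separated molecules, by 14.2 kcal/mol. With the low modes treated after Grimme and the standard state changed, the result is a barrier in free energy (low modes after Grimme, 1 M) above the separated molecules at ωB97M-V/def2-TZVP//B3LYP-D3(BJ)/def2-SVP in the gas phase that comes to 17.4 kcal/mol.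

There remains the starting point of the count. The two partners form a complex, and from it the climb is a barrier in electronic energy above the complex of the two partners at ωB97M-V/def2-TZVP//B3LYP-D3(BJ)/def2-SVP in the gas phase that comes to 11.6 kcal/mol. In enthalpy the same count yields a barrier in enthalpy above the complex of the two partners at ωB97M-V/def2-TZVP//B3LYP-D3(BJ)/def2-SVP in the gas phase that comes to 10.5 kcal/mol. In free energy it comes out as a barrier in free energy (low modes after Grimme, 1 M) above the complex of the two partners at ωB97M-V/def2-TZVP//B3LYP-D3(BJ)/def2-SVP in the gas phase that comes to 12.8 kcal/mol.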